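In `C/[CH:6]=[CH:3]\[CH2:2][O:5]/[CH:1]=[CH:9]/c1ccccn1` an ether oxygen, O5, joins two unsaturated arms. One arm is the allyl chain C2, C3, C6, with a methyl group on C6 and a cis double bond. The other arm is the vinyl unit C1, C9, and C9 carries a pyridyl ring.

Which bonds must change to reach `C[C@H:6]([CH:3]=[CH2:2])[C@H:9](c1ccccn1)[CH:1]=[O:5]`? C9-C6 forms and O5-C2 breaks. C1-O5 rises to a double bond, as does C2-C3. C9-C1 drops to a single bond, and so does C3-C6. The reacting atoms form a ring of six atoms at the saddle point, and its shape is a boat.

How high would one place the climb from the structures alone? The forecaster reasoned that the pyridyl ring would give up part of its conjugation on the way up while still stabilising the developing character at C9. It thought that the cis methyl group would be accommodated in the boat. The forecaster expected the boat to cost more than the usual chair all the same.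

What of the energy of the whole step? The forecaster reasoned that the new carbonyl group should pull the step down in energy. It expected the lost conjugation of the pyridyl ring to temper this.

A convention is needed now: barriers are counted from the reactant at its lowest located minimum; unless something else is named they are given in electronic energy, in the gas phase, at ωB97M-V/def2-TZVP//B3LYP-D3(BJ)/def2-SVP. For this saddle point the calculation finds a 37.3 kcal/mol barrier in electronic energy above the reactant at its lowest located minimum at ωB97M-V/def2-TZVP//B3LYP-D3(BJ)/def2-SVP in the gas phase. The blind forecast of 33.0 kcal/mol for the barrier in electronic energy above the reactant at its lowest located minimum at ωB97M-V/def2-TZVP//B3LYP-D3(BJ)/def2-SVP in the gas phase was 4.3 kcal/mol too low. On the energy of the whole step, the blind forecast of -16.0 kcal/mol for the reaction energy in electronic energy between the separate, relaxed molecules of the two sides at ωB97M-V/def2-TZVP//B3LYP-D3(BJ)/def2-SVP in the gas phase was 2.0 kcal/mol too low, which counts as a hit.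

What does the kind of energy do to the barrier? As for zero-point energy, going from electronic energy to electronic energy with zero-point energy at B3LYP-D3(BJ)/def2-SVP in the gas phase lowers the barrier, counted from the reactant at its lowest located minimum, by 1.7 kcal/mol. The enthalpy of activation is the difference in enthalpy between the saddle point and the reactant, thermal terms included. For this kind, going from electronic energy to enthalpy at B3LYP-D3(BJ)/def2-SVP in the gas phase lowers the barrier, counted from the reactant at its lowest located minimum, by 2.1 kcal/mol. The harmonic treatment yields a 37.1 kcal/mol barrier in free energy (harmonic, 1 atm) above the reactant at its lowest located minimum at ωB97M-V/def2-TZVP//B3LYP-D3(BJ)/def2-SVP in the gas phase. With the low modes treated otherwise the result is a 36.5 kcal/mol barrier in free energy (low modes after Grimme, 1 atm) above the reactant at its lowest located minimum at ωB97M-V/def2-TZVP//B3LYP-D3(BJ)/def2-SVP in the gas phase. At the other standard state the harmonic value is a 37.1 kcal/mol barrier in free energy (harmonic, 1 M) above the reactant at its lowest located minimum at ωB97M-V/def2-TZVP//B3LYP-D3(BJ)/def2-SVP in the gas phase.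

What do other levels give on the same geometries? Side by side, the barrier in electronic energy above the reactant at its lowest located minimum in the gas phase, always with the saddle point and the minima on both sides as optimised at B3LYP-D3(BJ)/def2-SVP, comes to 30.2 kcal/mol at B3LYP-D3(BJ)/def2-SVP, 37.4 kcal/mol at M06-2X/6-311+G(d,p), 33.3 kcal/mol at PBE0-D3(BJ)/def2-TZVP and 37.3 kcal/mol at ωB97M-V/def2-TZVP. Against the geometry's own level, going from B3LYP-D3(BJ)/def2-SVP to PBE0-D3(BJ)/def2-TZVP//B3LYP-D3(BJ)/def2-SVP, in electronic energy in the gas phase, raises the barrier, counted from the reactant at its lowest located minimum, by 3.0 kcal/mol. Likewise, going from B3LYP-D3(BJ)/def2-SVP to M06-2X/6-311+G(d,p)//B3LYP-D3(BJ)/def2-SVP, in electronic energy in the gas phase, raises the barrier, counted from the reactant at its lowest located minimum, by 7.1 kcal/mol.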